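Question: how high is the barrier, and what does the transition state look like, when `[O-:6][N+:2]#[C:8]Cl` adds across a ring double bond of `CC(=O)[C:5]1=[CH:9]C(=O)C=CC1=O` to give `CC(=O)[C@]12ON=C(Cl)[C@H]1C(=O)C=CC2=O`?

The forecaster could see the drawn structures, the list of bonds that change, and the level and medium of the calculation; it saw no energy, no length and no bond order. Partner A is `[O-:6][N+:2]#[C:8]Cl`, which bears N2, O6 and C8, and partner B is `CC(=O)[C:5]1=[CH:9]C(=O)C=CC1=O`, which bears C5 and C9. Read from the structures alone, C8-C9 forms and O6-C5 forms, and a new ring of five atoms is fused onto the six-membered ring of partner B. C9 bears a hydrogen atom, while C5 bears the acetyl group and is joined to a ring carbonyl carbon.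

The forecaster reasoned that the carbonyl groups beside the double bond of partner B and the acetyl group on it would leave that double bond poor in electrons. It reasoned that partner A would then act mainly through its filled orbital, and that the two partners should suit each other electronically. On this ground the barrier was expected to lie below what a plain alkene would ask for. The forecaster thought that the carbon end of partner A should reach C9 easily, since only a hydrogen atom stands there. The oxygen end was expected to have the harder approach, since C5 already carries three carbon neighbours, and the carbon-oxygen contact should therefore still be the longer of the two at the saddle point. The forecaster also assumed that partner A would bend only in part. From a low barrier and two long contacts the forecaster concluded that the transition state should look like the complex of the partners and not like the bicyclic product.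

Now the calculation, beginning with geometry. The reacting atoms form a ring of five atoms at the saddle point, with a carbonyl group s-cis to the reacting double bond beside it, and the optimised structure has a single imaginary frequency of 337i cm-1. For the carbon-carbon contact it shows a C8-C9 distance of 2.20 Å at the transition state. The forecast of 2.15 Å for C8-C9 came out 0.05 Å too short, which counts as a hit. The carbon-oxygen contact comes next, with an O6-C5 distance of 2.40 Å. On this second length, the forecast of 2.50 Å for O6-C5 came out 0.10 Å too long, which counts as a hit. For scale, the finished ring has a C8-C9 distance of 1.51 Å at the product end of the path and an O6-C5 distance of 1.46 Å.

How far have the bonds come at that point? A word on the measures is needed: the bond orders are of Wiberg's kind, in the IAO basis and the charges are IAO charges, at B3LYP-D3(BJ)/def2-SVP. By that measure C8-C9 stands at 27% of its change in bond order at the transition state, and O6-C5 stands at 17% of its change in bond order. Inside partner A the analysis finds a bond order of 2.05 for C8-N2 and a bond order of 1.44 for O6-N2, and inside partner B a bond order of 1.51 for C9-C5. Over both new bonds, the two forming bonds have made 22% of their change in bond order on average. As to where the saddle point lies on the path, the blind forecast that the transition state would be early holds: the transition state is early.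

There remain the energies, and their convention is stated once: the level is ωB97M-V/def2-TZVP//B3LYP-D3(BJ)/def2-SVP in the gas phase and the energies are given in electronic energy, unless something else is named; a barrier is counted from the complex of the two partners. What it costs to reach the saddle-point geometry can be split between the two molecules, and the 12.0 kcal/mol of electronic energy to distort partner A, the 3.0 kcal/mol of electronic energy to distort partner B and the electronic interaction energy of -18.1 kcal/mol between them add up to the barrier of -3.1 kcal/mol in electronic energy above the separated molecules at B3LYP-D3(BJ)/def2-SVP in the gas phase. The end of the path lies at a -46.3 kcal/mol reaction energy in electronic energy between the minima at the two ends of the path at ωB97M-V/def2-TZVP//B3LYP-D3(BJ)/def2-SVP in the gas phase. The climb itself comes out as a 9.6 kcal/mol barrier in electronic energy above the complex of the two partners at ωB97M-V/def2-TZVP//B3LYP-D3(BJ)/def2-SVP in the gas phase. Regarding that height, the blind forecast of 12.0 kcal/mol for the barrier in electronic energy above the complex of the two partners at ωB97M-V/def2-TZVP//B3LYP-D3(BJ)/def2-SVP in the gas phase came out 2.4 kcal/mol too high.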